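The bonds at issue in `[Cl:9][C:5][Cl:3].COC(OC)[C:8]#[C:1]c1ccccc1>>COC(OC)[C:8]1=[C:1](c2ccccc2)[C@:5]1([Cl:9])[Cl:3]` are C5-C8 and C5-C1, both to be made, and C8-C1, the bond between the alkyne carbons. The step drawn here, read from left to right, is an addition of a singlet carbene to an alkyne (a cyclopropene forms).

The molecule on the left is dichlorocarbene: C5 stands between Cl9 and Cl3, is bonded to those two atoms and carries no hydrogen. Its partner is an internal alkyne with a triple bond between C8 and C1. Each of these two carbons has two neighbours, the other alkyne carbon and one substituent. C8 bears a dimethoxymethyl group, a saturated carbon that holds one hydrogen and two methoxy groups attached through oxygen. C1 bears a phenyl ring, attached directly. The two ends of the alkyne therefore carry different substituents.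

Both new bonds run to the one atom C5, so the carbene carbon supplies the third member of a ring. C5-C8 and C5-C1 form, and C8-C1 drops to a double bond. In the drawing, no bond is broken and two molecules become one. The methoxy groups, the phenyl ring and the hydrogen of the dimethoxymethyl group stand outside the bonds that change.

The new ring of the product has three carbon atoms. In it C5 has four neighbours, Cl9, Cl3, C8 and C1, while C8 and C1 carry the dimethoxymethyl group and the phenyl ring at the two ends of the ring double bond.

On geometries from B3LYP-D3(BJ)/def2-SVP throughout: electronic energies in the gas phase, with barriers from the complex of the two partners. From the separated molecules this step's barrier at M06-2X/def2-TZVP reads 0.7 kcal/mol; they first bind to a complex 4.2 kcal/mol below them, and from that complex the barriers here are counted. 4.9 kcal/mol at M06-2X/def2-TZVP, 5.4 kcal/mol at ωB97M-V/def2-TZVP: this step's barrier moves by +0.5 kcal/mol between the two. Its class, 111 steps computed alike, has a median of +0.9 kcal/mol for that change, with eight of ten from +0.4 kcal/mol to +1.6 kcal/mol: this step lies inside that span. A next step of this class computed alike: its barrier at M06-2X/def2-TZVP plus the class's median, give or take 0.7 kcal/mol, is what to expect at ωB97M-V/def2-TZVP: it held in eight of ten or more of these steps. On this step itself 4.9 kcal/mol with the median added gives 5.8 kcal/mol, 0.4 kcal/mol from the 5.4 kcal/mol at ωB97M-V/def2-TZVP: within that allowance; without the median added the miss is 0.5 kcal/mol; this step is itself among the 111 steps counted.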